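Take `COC(=O)[C:3]1=[C:7](N(C)C(C)=O)[C@@H:2]2O[C@H:1]1[CH:6]=[CH:8]2>>COC(=O)[c:3]1[c:7](N(C)C(C)=O)[cH:2]o[cH:1]1.[CH:8]#[CH:6]`: C2-C8 and C1-C6 have to break, but which bonds are made, and what is each molecule on the two sides?

The step drawn here, read from left to right, is a retro-Diels-Alder loss of an alkyne from a 7-oxanorbornadiene to a furan.

Let us read it from the drawing. The reactant is a bicycle with two bridgehead carbons, C1 and C2. Three bridges join them: a single oxygen atom, the two-carbon unit of C3 and C7 with a double bond between them, and the two-carbon unit of C6 and C8, also with a double bond between them. C1 and C2 carry one hydrogen each, and so do C6 and C8. The substituents stand on the other unit: C3 bears a methyl ester group, and C7 bears an amide nitrogen that carries a methyl group and an acetyl group.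

The two breaking bonds, C2-C8 and C1-C6, are the single bonds that tie the unit of C6 and C8 to the bridgeheads. With both gone, that unit is a molecule of its own, acetylene `[CH:8]#[CH:6]`, and C6-C8, drawn double in the reactant, is a triple bond there. The other product is the furan `COC(=O)[c:3]1[cH:1]o[cH:2][c:7]1N(C)C(C)=O`, a five-membered ring of the oxygen, C1, C3, C7 and C2, in which C1 and C2 are the two carbons next to the oxygen. No new bond joins two atoms that were apart in the reactant. What is new lies in bonds already drawn: C2-C7 rises to a double bond, C3-C1 rises to a double bond, and C7-C3 drops to a single bond.

By reaction energy is meant the difference between the separate, relaxed molecules of the two sides; electronic energies in the gas phase are used throughout; both levels are run on one set of geometries, from B3LYP-D3(BJ)/def2-SVP.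

From B3LYP/def2-SVP to B3LYP-D3(BJ)/def2-SVP this step's reaction energy goes from 15.7 kcal/mol to 20.8 kcal/mol, a shift of +5.1 kcal/mol.

In this class, with 242 steps counted, the same change of level shifts the reaction energy by +7.0 kcal/mol in the median, by +5.5 kcal/mol to +10.2 kcal/mol in eight of ten; this step, one of those counted, lies under that span.

As to a further step of the class, the estimate of the reaction energy at B3LYP-D3(BJ)/def2-SVP is the value at B3LYP/def2-SVP plus 7.0 kcal/mol; 3.2 kcal/mol is the margin, that span's farthest reach from its median; the margin tells how well the one level can stand in for the other in this class, not how accurate either is.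

Worked on this step, 15.7 kcal/mol plus 7.0 kcal/mol makes 22.7 kcal/mol, against 20.8 kcal/mol at B3LYP-D3(BJ)/def2-SVP, a gap of 1.9 kcal/mol, inside the margin; a step beyond the span's end nearer the median can still lie inside the margin, which is the span's longer side.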